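`C[Si](C)(C)O[C:4]1=[CH:6][C@@H:7](C)[S:5](=O)(=O)[CH2:3]1>>C[Si](C)(C)O[C:4](/[CH:6]=[CH:7]/C)=[CH2:3].O=[S:5]=O`

`C[C@H:7]1[CH:6]=[C:4](OC(F)(F)F)[CH2:3][S:5]1(=O)=O>>C/[CH:7]=[CH:6]/[C:4](OC(F)(F)F)=[CH2:3].O=[S:5]=O`

The pair shown is made of two reactions of a single class: each time, from left to right as drawn, a cheletropic loss of sulfur dioxide from a 3-sulfolene to a diene.

The trimethylsiloxy member and the trifluoromethoxy member share one frame. The left-hand side of each is one molecule, a five-membered ring of one sulfur atom and four carbon atoms, with two oxygens on the sulfur and a methyl group on one ring carbon. The right-hand side of each is two molecules, an open-chain diene and sulfur dioxide. In both reactions two bonds break, C7-S5 and C3-S5, and S5 stands on the right-hand side with its two oxygens alone. Along the carbon chain, C7-C6 rises to a double bond, C4-C3 rises to a double bond, and C6-C4 drops to a single bond. The one group that is changed is the group on C4: trimethylsiloxy in the trimethylsiloxy member, trifluoromethoxy in the trifluoromethoxy member. On the left-hand side it is bound through its oxygen to C4, a ring atom of the double bond to C6 and the neighbour of C3, which holds a bond to S5. On the right-hand side it is on the same atom, an inner carbon of the diene, with C4-C3 as the double bond there. The group therefore sits directly on an atom whose bonds change, on both sides.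

The same structures, those optimised at B3LYP-D3(BJ)/def2-SVP, are used at both levels; either member's reaction energy is a difference between the separate, relaxed molecules of the two sides: right-hand side less left-hand side; two reaction energies within 1.0 kcal/mol of each other are too close to call; otherwise the more negative one is named as the lower; neither the kind of energy nor the medium changes: each number is an electronic reaction energy in the gas phase. At M06-2X/def2-TZVP the reaction energy of the trimethylsiloxy member is 15.7 kcal/mol and that of the trifluoromethoxy member 13.4 kcal/mol; the difference comes to 2.3 kcal/mol, and the lower value belongs to the trifluoromethoxy member. Taken at ωB97M-V/def2-TZVP, the reaction energy is 16.6 kcal/mol in the trimethylsiloxy member's case and 14.2 kcal/mol in the trifluoromethoxy member's; the difference comes to 2.4 kcal/mol, and the lower value belongs to the trifluoromethoxy member. The difference, the trifluoromethoxy member's reaction energy less the trimethylsiloxy member's, is itself a reaction energy: that of a formal exchange, the trifluoromethoxy member's reaction run forwards and the trimethylsiloxy member's run backwards. The shifts from M06-2X/def2-TZVP to ωB97M-V/def2-TZVP are +0.9 kcal/mol (the trimethylsiloxy member) and +0.8 kcal/mol (the trifluoromethoxy member); the difference reads -2.3 kcal/mol at M06-2X/def2-TZVP and -2.4 kcal/mol at ωB97M-V/def2-TZVP and so changes by 0.1 kcal/mol. For this class the count runs over 438 pairs, which draw on 294 reactions: this change of level shifts a reaction energy by 0.9 kcal/mol and the difference within a pair by 0.2 kcal/mol, median sizes; in eight pairs out of ten the difference changes by at most 0.5 kcal/mol; ranking is possible at M06-2X/def2-TZVP for 333 pairs: at ωB97M-V/def2-TZVP the ranking comes out the same in 314, opposite in none, too close to call in 19; this pair is one of the pairs counted for the class. If a pair is a new one of this class, estimate the difference at ωB97M-V/def2-TZVP by the one at M06-2X/def2-TZVP; eight times out of ten the two lie within 0.5 kcal/mol; of the 333 ranked pairs the ranking survives in 314; for a single reaction energy the median shift is 0.9 kcal/mol: at least twice a difference's 0.2 kcal/mol; whether either level is right in itself, these counts do not say. The rule, applied to this pair, misses by 0.1 kcal/mol, within the 0.5 kcal/mol allowed; the trifluoromethoxy member stays the lower member, at M06-2X/def2-TZVP and at ωB97M-V/def2-TZVP.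

How often such an estimate holds was counted on some computed cases of the class; for further cases it may hold less often.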